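How high is the barrier of the step `C/[N+:4]([CH2-:5])=[CH:3]/c1ccccc1.FC(F)[C:7]#[CH:6]>>C[N:4]1[CH2:5][C:7](C(F)F)=[CH:6][C@@H:3]1c1ccccc1`, and what does its transition state look like? The forecaster could see the structures and the bonds that change; it could see no number of the calculation.

The step drawn here, read from left to right, is a 1,3-dipolar cycloaddition of an azomethine ylide to an alkyne. Partner A is `[CH2-:5]/[N+:4](C)=[CH:3]\c1ccccc1`, which bears C3, N4 and C5, and partner B is `[CH:6]#[C:7]C(F)F`, which bears C6 and C7. In partner A the phenyl group stands on C3, the methyl group stands on N4, and C5 is a methylene end. Partner B is drawn with a triple bond between C6 and C7, and C7 carries the difluoromethyl group. Two bonds form, C3-C6 and C5-C7. The drawn product has a ring of five atoms: N4, C5, C7, C6 and C3. C3-N4 drops to a single bond, and the product keeps a double bond between C6 and C7.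

The forecaster reasoned that partner A carried no stabilizing acceptor group. It expected a high-lying filled orbital on partner A and donation from there into the empty orbital of partner B. The forecaster expected the difluoromethyl group to lower that empty orbital somewhat and to favour a low barrier. The forecaster reasoned that C5, the bare methylene end, would have the larger coefficient in the filled orbital. It expected the phenyl group to delocalize the share of charge on C3. The forecaster concluded that C5-C7 would be the shorter of the two forming bonds at the transition state. It reasoned that a strongly exothermic step and a reactive partner A would place the transition state early.

The setting, unless another is named: enthalpy, ωB97M-V/def2-TZVP//B3LYP-D3(BJ)/def2-SVP, the gas phase, with a barrier measured from the separated molecules. The step from the bound pair has a barrier that comes to 3.0 kcal/mol in enthalpy above the complex of the two partners at ωB97M-V/def2-TZVP//B3LYP-D3(BJ)/def2-SVP in the gas phase. The figure that answers the question is a barrier that comes to -2.5 kcal/mol in enthalpy above the separated molecules at ωB97M-V/def2-TZVP//B3LYP-D3(BJ)/def2-SVP in the gas phase. The blind forecast of 11.0 kcal/mol for the barrier in enthalpy above the separated molecules at ωB97M-V/def2-TZVP//B3LYP-D3(BJ)/def2-SVP in the gas phase came out 13.5 kcal/mol too high. The minus sign means that the saddle point lies below the separated molecules, which first bind to a complex 5.5 kcal/mol below them. Over the whole step the calculation reaches a reaction energy of -88.2 kcal/mol in enthalpy between the separate, relaxed molecules of the two sides at ωB97M-V/def2-TZVP//B3LYP-D3(BJ)/def2-SVP in the gas phase. The path runs in one stage.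

What does it cost to bring the partners into shape? The electronic distortion energy of partner A at B3LYP-D3(BJ)/def2-SVP in the gas phase, 5.5 kcal/mol, and that of partner B, 5.8 kcal/mol, are about the same. Against that stands an electronic interaction energy of -16.5 kcal/mol between the two distorted partners at the transition state at B3LYP-D3(BJ)/def2-SVP in the gas phase. And the frontier orbitals? The gap from the HOMO of partner A to the LUMO of partner B at B3LYP-D3(BJ)/def2-SVP, 4.2 eV, is smaller than the gap from the HOMO of partner B to the LUMO of partner A at B3LYP-D3(BJ)/def2-SVP, 7.5 eV.

Now the geometry. The optimised transition state has a C3-C6 distance of 2.49 Å at the transition state. The forecast of 2.38 Å for C3-C6 came out 0.11 Å too short, which counts as a hit. The other new bond comes out with a C5-C7 distance of 2.47 Å. The forecast of 2.22 Å for C5-C7 came out 0.25 Å too short. For comparison, the path ends with a C3-C6 distance of 1.51 Å at the product end of the path and a C5-C7 distance of 1.51 Å.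

What remains is the look of the transition state. The bond orders are of Wiberg's kind, in the IAO basis and the charges are IAO charges, at B3LYP-D3(BJ)/def2-SVP. Partner A has given up 0.16 e of charge at the transition state. The two new bonds stand at a bond order of 0.20 for C3-C6 at the transition state and a bond order of 0.20 for C5-C7. The two forming bonds have made 18% of their change in bond order on average. At the transition state, C5-C7 and C3-C6 are about equally far along. The blind forecast that the transition state would be early holds: this is an early transition state.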